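`CC(=O)[CH:9]=[N+:7]=[N-:5].CN(C)[C:4]#[N:6]`

Let's start with the drawing, and look at what sits on the atoms that react. In the first molecule, C9 carries one hydrogen and a carbonyl group. It is bonded to N7, and N7 is bonded to the end nitrogen, N5. In the second molecule, C4 carries a dimethylamino group and is triple-bonded to N6. Here is the step as drawn: `CC(=O)[CH:9]=[N+:7]=[N-:5].CN(C)[C:4]#[N:6]>>CC(=O)[C@@H:9]1[N:7]=[N:5][N:6]=[C:4]1N(C)C`. What changes? Two bonds form, C9-C4 and N5-N6, C9-N7 drops to a single bond, and C4-N6 drops from a triple to a double bond. The product has a ring of five atoms, and the carbonyl group and the dimethylamino group now stand on neighbouring ring atoms.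

The step drawn here, read from left to right, is a 1,3-dipolar cycloaddition of a diazo compound to a nitrile.

So how high is the barrier of this step? And what does that number depend on? Let's fix the convention: barriers are counted from the separated molecules; unless something else is named they are given in electronic energy, in the gas phase, at ωB97M-V/def2-TZVP//B3LYP-D3(BJ)/def2-SVP. For this step, the calculation finds a 23.7 kcal/mol barrier in electronic energy above the separated molecules at ωB97M-V/def2-TZVP//B3LYP-D3(BJ)/def2-SVP in the gas phase.

And if the count starts at the complex that the two partners form? Then you face a 31.0 kcal/mol barrier in electronic energy above the complex of the two partners at ωB97M-V/def2-TZVP//B3LYP-D3(BJ)/def2-SVP in the gas phase.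

How far apart do the two zeros lie at the level of the geometries themselves? Counted from the complex of the two partners the barrier in electronic energy at B3LYP-D3(BJ)/def2-SVP in the gas phase is 9.4 kcal/mol higher than counted from the separated molecules. One caution: in a basis of this size each partner borrows the other's basis functions once the two are close, which lowers the complex and the transition state by a few kcal/mol against the separated molecules (basis-set superposition).

Now go back to the separated molecules as your zero, and change the level alone. What do you get? Keeping the structures of the saddle point and of the minima on both sides as B3LYP-D3(BJ)/def2-SVP gave them, the barrier in electronic energy above the separated molecules in the gas phase is 19.9 kcal/mol at B3LYP-D3(BJ)/def2-SVP, 23.8 kcal/mol at B3LYP-D3(BJ)/def2-TZVP, 24.6 kcal/mol at ωB97X-D/6-311+G(d,p), 26.6 kcal/mol at ωB97X-D/def2-TZVP and 23.7 kcal/mol at ωB97M-V/def2-TZVP.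

Take each shift in turn, with the level of the geometries as your reference. Begin with the same functional: in electronic energy in the gas phase, the change from B3LYP-D3(BJ)/def2-SVP to B3LYP-D3(BJ)/def2-TZVP//B3LYP-D3(BJ)/def2-SVP raises the barrier, counted from the separated molecules, by 3.9 kcal/mol. Next, in electronic energy in the gas phase, the change from B3LYP-D3(BJ)/def2-SVP to ωB97X-D/6-311+G(d,p)//B3LYP-D3(BJ)/def2-SVP raises the barrier, counted from the separated molecules, by 4.7 kcal/mol. And for the last pair, in electronic energy in the gas phase, the change from B3LYP-D3(BJ)/def2-SVP to ωB97X-D/def2-TZVP//B3LYP-D3(BJ)/def2-SVP raises the barrier, counted from the separated molecules, by 6.7 kcal/mol.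

Where does the step lead, then? The path ends with a reaction energy of -8.7 kcal/mol in electronic energy between the minima at the two ends of the path at B3LYP-D3(BJ)/def2-SVP in the gas phase. The calculation also finds a reaction energy of -12.7 kcal/mol in electronic energy between the minima at the two ends of the path at ωB97M-V/def2-TZVP//B3LYP-D3(BJ)/def2-SVP in the gas phase.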